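`O=c1o[cH:6][cH:9][cH:2][c:3]1Cl.COB(OC)[C:1]#[CH:4]`

Chlorine sits on C3 of the pyrone, next to the lactone carbonyl, and the ring oxygen sits on C6; on the alkyne, a boron atom with two methoxy groups sits on C1, and C4 carries a hydrogen: `O=c1o[cH:6][cH:9][cH:2][c:3]1Cl.COB(OC)[C:1]#[CH:4]>>COB(OC)[C:1]1=[CH:4][C@@H:6]2OC(=O)[C@@:3]1(Cl)[CH:2]=[CH:9]2`. The step drawn here, read from left to right, is a Diels-Alder reaction of a 2-pyrone with an alkyne.

The left side holds two separate molecules, the six-membered lactone `O=c1o[cH:6][cH:9][cH:2][c:3]1Cl` and the terminal alkyne `[CH:4]#[C:1]B(OC)OC`. The right side holds one molecule, the bicyclic lactone `COB(OC)[C:1]1=[CH:4][C@H:6]2[CH:9]=[CH:2][C@:3]1(Cl)C(=O)O2`. Two bonds form: C3-C1 joins the chlorine-bearing ring carbon to the boron-bearing alkyne carbon, and C6-C4 joins the oxygen-bearing ring carbon to the alkyne carbon with the hydrogen. No bond drawn on the left is gone. Within the pyrone ring, C3-C2 drops to a single bond, C9-C6 drops to a single bond, and C2-C9 rises to a double bond. C1-C4, a triple bond in the alkyne, is a double bond in the product. C3 and C6 are the two bridgeheads of the product, and three links run between them: one through C1 and C4, one through C2 and C9, and one through the lactone carbonyl and ring oxygen. Each link closes a six-membered ring with either of the others. In the product, C3 and C6 each have four single bonds, and both are drawn as stereocentres.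

Both reaction energies are differences between the separate, relaxed molecules of the two sides, product side less reactant side; geometries, harmonic frequencies and energies are all computed at B3LYP-D3(BJ)/def2-SVP in the gas phase; in this class two molecules become one; each species counts as an ideal gas at 1 atm, 298.15 K. For this step the calculation gives a reaction energy of -33.2 kcal/mol in electronic energy and of -14.6 kcal/mol in free energy: its correction is +18.6 kcal/mol. By itself the entropy term is +16.0 kcal/mol: of two molecules' translation and rotation only one molecule's is left in the product; zero-point energy and thermal enthalpy make up the other +2.6 kcal/mol of the correction. Leaving the class aside and counting all 22,021 computed steps in which two molecules become one, none larger than 28 non-hydrogen atoms, the middle one of the corrections is +18.1 kcal/mol; four in five stay between +16.1 kcal/mol and +19.7 kcal/mol; a step of an unknown class can go by this: add 18.1 kcal/mol to its electronic reaction energy, give or take 2.0 kcal/mol. That count is mostly of cycloadditions, though, and a whole class of any kind can lie outside its margin, often at about 15 kcal/mol. In this one class 389 steps are counted: median correction +18.1 kcal/mol, four fifths of them between +16.6 kcal/mol and +18.9 kcal/mol; this step lies inside that range. The finer rule puts the reaction energy in free energy of a further step of the class at its electronic reaction energy plus 18.1 kcal/mol, margin 1.5 kcal/mol (how far that range reaches from its median); it is the correction's spread that the margin measures: how accurate the reaction energy is at this level is another matter. Worked on this step, the rule by the count of molecules gives -15.1 kcal/mol; computed: -14.6 kcal/mol; 0.5 kcal/mol apart, inside the count's margin of 2.0 kcal/mol. The class's rule yields -33.2 kcal/mol plus 18.1 kcal/mol, that is -15.1 kcal/mol, and leaves 0.5 kcal/mol to the computed -14.6 kcal/mol: inside the class's margin of 1.5 kcal/mol; here the two rules come equally near.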